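How high is the barrier for `C1C(C1)[C@H]1[N:7](CCc2c1cccc2)CC#C.C(=O)([CH2:2][Cl:8])NC>>C#CC[N@+:7]1([CH2:2]C(=O)NC)CCc2ccccc2[C@H]1C1CC1.[Cl-:8]`, and how long are the two changing bonds at its transition state?

The forecaster reasoned that two neutral molecules would have to give an ammonium ion and a chloride ion at a cost in charge separation. The drawing shows a displacement of halide from an alkyl halide by a tertiary amine. In the drawing, N7-C2 forms and C2-Cl8 breaks. N7 carries a formal positive charge in the product.

The forecaster expected several things to ease that cost. A tertiary amine with a large framework should carry positive charge well. The forecaster reasoned that the neighbouring carbonyl would activate C2. It also expected the amide hydrogen to lean toward the departing chloride and hold it. Against this, the forecaster judged N7 less able to attack, with the cyclopropyl group and the aryl ring on the neighbouring carbon and the propargyl group on N7 itself. The forecaster reasoned that joining two molecules into one would add a further cost in free energy.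

For the geometry, the forecaster expected C2-Cl8 to be stretched well beyond its normal length, helped by that hold on the chloride. It reasoned that N7-C2 should be fairly formed, with the groups around N7 and the activated carbon keeping it somewhat long.

Let us now take the calculation item by item. The energies and structures rest on a neural network potential named OrbMol v2. Energies are gas-phase free energy (298 K and 1 atm, low modes treated after Grimme), measured from the isolated molecules, save where noted.

For the step as drawn, the calculation arrives at a barrier of 37.0 kcal/mol. The blind guess of 31.0 kcal/mol for the barrier lay 6.0 kcal/mol too low. One starting conformer underlies the barrier.

Now the geometry of the saddle point, which has N7-C2-Cl8 at 166° in the transition structure. GFN2-xTB yielded both the charges and the Wiberg bond orders. The two changing bonds appear there with an N7-C2 bond order of 0.37 at the saddle point beside a C2-Cl8 bond order of 0.49.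

Next, the lengths, beginning with the bond to chlorine. The chloroacetamide has a C2-Cl8 distance of 1.79 Å in the path's first minimum, set beside C2-Cl8 of length 2.33 Å in the transition structure. The forecast of 2.38 Å for C2-Cl8 proved 0.05 Å too long.

On the nitrogen side, the ammonium product has N7-C2 at 1.50 Å at the path's end, set against N7-C2 measuring 2.03 Å at the saddle point. The guess of 2.03 Å for N7-C2 was right to the printed digit. The potential approximates ωB97M-V in def2-TZVPD.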